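Read the step as drawn, `Fc1ccc([N:6]=[N+:1]=[N-:2])cc1.CC(=O)O[CH:4]=[CH2:8]>>CC(=O)O[C@H:4]1[N:2]=[N:1][N:6](c2ccc(F)cc2)[CH2:8]1`, and ask which groups sit on the reacting atoms. N6 carries the fluorinated aryl ring and N2 is the bare terminal nitrogen of the azide. C4 carries the ester oxygen, and C8 is a plain methylene end. Two bonds form, N6-C8 and N2-C4, and a ring of five atoms closes.

As drawn, from left to right, this step is a 1,3-dipolar cycloaddition of an azide to an alkene.

What would you guess from the structures alone? The forecaster reasoned that the ester oxygen on C4 polarized the double bond and left C8 as the nucleophilic end. The forecaster judged N2 to be the electrophilic end of the azide, and it reasoned that pairing N2 with C4 was a mismatch. That mismatch should cost extra energy, and the barrier should sit somewhat above that of an unsubstituted azide and alkene. Trading two weak pi interactions for two new sigma bonds should make the step clearly downhill.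

Now for the numbers. The setting, unless another is named: electronic energy, ωB97M-V/def2-TZVP//B3LYP-D3(BJ)/def2-SVP, the gas phase, with a barrier measured from the separated molecules.

How high is the climb? The calculation gives a 21.4 kcal/mol barrier at ωB97M-V/def2-TZVP//B3LYP-D3(BJ)/def2-SVP in the gas phase, in electronic energy, above the separated molecules. The blind forecast of 22.0 kcal/mol for the barrier in electronic energy above the separated molecules at ωB97M-V/def2-TZVP//B3LYP-D3(BJ)/def2-SVP in the gas phase lies 0.6 kcal/mol over the calculated value and counts as a hit.

What does zero-point energy do? With it you reach a 22.5 kcal/mol barrier at ωB97M-V/def2-TZVP//B3LYP-D3(BJ)/def2-SVP in the gas phase, in electronic energy with zero-point energy, above the separated molecules.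

What is the enthalpy of activation? It is the heat taken up at constant pressure on the way to the saddle point.

Next comes a 21.9 kcal/mol barrier at ωB97M-V/def2-TZVP//B3LYP-D3(BJ)/def2-SVP in the gas phase, in enthalpy, above the separated molecules. Going from electronic energy to enthalpy at B3LYP-D3(BJ)/def2-SVP in the gas phase moves the barrier, counted from the separated molecules, by 0.5 kcal/mol: the two values count as about the same.

And the free energy? Here you find a 35.5 kcal/mol barrier at ωB97M-V/def2-TZVP//B3LYP-D3(BJ)/def2-SVP in the gas phase, in free energy (harmonic, 1 atm), above the separated molecules. Going from electronic energy to free energy (harmonic, 1 atm) at B3LYP-D3(BJ)/def2-SVP in the gas phase raises the barrier, counted from the separated molecules, by 14.1 kcal/mol.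

Treat the low modes after Grimme and you read a 36.6 kcal/mol barrier at ωB97M-V/def2-TZVP//B3LYP-D3(BJ)/def2-SVP in the gas phase, in free energy (low modes after Grimme, 1 atm), above the separated molecules. Switch the standard state and the harmonic figure becomes a 33.6 kcal/mol barrier at ωB97M-V/def2-TZVP//B3LYP-D3(BJ)/def2-SVP in the gas phase, in free energy (harmonic, 1 M), above the separated molecules. The Grimme figure in that state is a 34.7 kcal/mol barrier at ωB97M-V/def2-TZVP//B3LYP-D3(BJ)/def2-SVP in the gas phase, in free energy (low modes after Grimme, 1 M), above the separated molecules.

Where does the step lead? The path ends at a reaction energy of -27.7 kcal/mol at ωB97M-V/def2-TZVP//B3LYP-D3(BJ)/def2-SVP in the gas phase, in electronic energy, between the minima at the two ends of the path. You also have a reaction energy of -21.8 kcal/mol at B3LYP-D3(BJ)/def2-SVP in the gas phase, in electronic energy, between the minima at the two ends of the path. Next stands a reaction energy of -30.5 kcal/mol at ωB97M-V/def2-TZVP//B3LYP-D3(BJ)/def2-SVP in the gas phase, in electronic energy, between the separate, relaxed molecules of the two sides. On the energy of the whole step, the blind forecast of -30.0 kcal/mol for the reaction energy in electronic energy between the separate, relaxed molecules of the two sides at ωB97M-V/def2-TZVP//B3LYP-D3(BJ)/def2-SVP in the gas phase lies 0.5 kcal/mol over the calculated value and counts as a hit.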